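The bonds at stake belong to a benzaldehyde with a pyrrole ring attached through its nitrogen to the ring carbon beside the aldehyde group, and to an iridium hydride complex, together in the step `c1ccc([CH:5]=[O:2])c(-n2cccc2)c1.[IrH+:6]<-1<-2<-3<-4<-5([O:4]CC[NH:7]1C)<-[c]1(C)[c]2([c]5([c]3(C)[c-]14C)C)C>>c1ccc([CH2:5][OH:2])c(-n2cccc2)c1.[Ir+:6]<-1<-2<-3<-45([O:4]CC[N:7]5C)<-[c-]5(C)[c]4(C)[c]1(C)[c]3(C)[c]52C`. In the drawing C5-H6 and O2-H7 form, and Ir6-H6 and N7-H7 break. The step is the reduction of a carbonyl group by an iridium hydride and the amine bound beside it. The ligands on Ir6 at the start include pentamethylcyclopentadienyl and an amino alkoxide. The source of the energies and structures is a neural network potential named OrbMol v2. In the aldehyde group, C5 carries O2 and the benzene ring, while the pyrrole ring stays attached through its nitrogen and keeps all its bonds. On the complex, H6 sits on Ir6 and H7 sits on N7, the amine nitrogen, which also bears a methyl group; an ethylene link joins N7 to O4, and O4 is bonded to Ir6. The charges drawn on the metal and on its ring cancel, and the complex is neutral. At the start and at the end the two drawn molecules form one complex.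

The drawing leaves the timing open: do both hydrogens travel in one passage, or does one arrive before the other leaves? The hydride still bridges metal and carbon at the transition state, nearer to carbon, while the proton is on the move. How far has each hydrogen gone at that point? Before the step Ir6-H6 is 1.59 Å, at the transition state 1.95 Å, and N7-H7 goes from 1.02 Å before the step to 1.13 Å at the saddle. C5-H6 passes from 1.22 Å at the saddle point to 1.09 Å after the step, and after the step O2-H7 comes to 0.98 Å. The saddle-point length of O2-H7 is left out, as the method fixes it less well.

What happens to the carbonyl group and to the atoms held on the metal? O2-C5 goes from 1.21 Å through 1.32 Å at the saddle to 1.41 Å. Ir6-N7 moves from 2.16 Å through 2.11 Å at the saddle to 1.96 Å, and Ir6-O4 is 2.07 Å before the step, 2.00 Å at the saddle point and 1.97 Å after the step. Does the proton travel along a straight line between nitrogen and oxygen? The angle N7-H7-O2 measures 169° in the transition structure.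

What does the passage cost in energy? OrbMol v2 imitates ωB97M-V/def2-TZVPD, and a small network trained at this level on similar steps corrected its electronic energies. Zero-point energy is not part of the electronic energies, while a hydrogen moves in this step. Gas-phase electronic energy is meant, counted from the starting form. The step requires a climb of 13.9 kcal/mol to the saddle point. Just one starting arrangement and conformer of the partners was followed. The end lies 2.5 kcal/mol below the start, and the same saddle point sets a barrier of 16.4 kcal/mol for the way back.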